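`C/[C:5](=[C:9](\N)[C:8](=O)O)[N:1](C)N`

What barrier and what reaction energy does the calculation give for this step at each level of theory used, and how far does each level stand from the level of the geometries?

C5 carries a methyl group and N1 and is doubly bonded to C9. N1 in turn carries a methyl group and an amino group. C9 carries an amino group of its own and C8, the carbon of a carboxylic acid group. The reaction as drawn is `C/[C:5](=[C:9](\N)[C:8](=O)O)[N:1](C)N>>C[N:1](N)[C:8](=O)O.C[C:5]#[C:9]N`. Reading the two sides against each other, N1-C8 forms, while C8-C9 and N1-C5 break. C9-C5 rises to a triple bond. N1 thus leaves C5, taking its methyl and amino groups along, and ends on C8, which keeps both of its oxygens. C5 and C9 make up the other product, with the methyl group on C5 and the amino group on C9. At the saddle point the reacting atoms N1, C5, C9 and C8 form a ring of four atoms.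

The saddle point and the minima on both sides were optimised at B3LYP-D3(BJ)/def2-SVP, and every other level is a single point on those geometries. The level is B3LYP-D3(BJ)/def2-SVP in the gas phase and the energies are given in electronic energy, unless something else is named; a barrier is counted from the minimum at the reactant end of the path. How high does the saddle point stand above the reactant end, and what separates the two ends of the path? The calculation gives a barrier of 68.1 kcal/mol in electronic energy above the minimum at the reactant end of the path at B3LYP-D3(BJ)/def2-SVP in the gas phase. For the step as a whole there is a reaction energy of 14.1 kcal/mol in electronic energy between the minima at the two ends of the path at B3LYP-D3(BJ)/def2-SVP in the gas phase.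

What do the single points give? The first of them yields a barrier of 68.6 kcal/mol in electronic energy above the minimum at the reactant end of the path at B3LYP/def2-SVP//B3LYP-D3(BJ)/def2-SVP in the gas phase. The step as a whole comes to a reaction energy of 12.9 kcal/mol in electronic energy between the minima at the two ends of the path at B3LYP/def2-SVP//B3LYP-D3(BJ)/def2-SVP in the gas phase. How far does this barrier stand from the one at the geometry's own level? Set against B3LYP-D3(BJ)/def2-SVP, B3LYP/def2-SVP//B3LYP-D3(BJ)/def2-SVP moves the barrier, counted from the minimum at the reactant end of the path, by 0.5 kcal/mol, which counts as about the same, both in electronic energy in the gas phase.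

On the same geometries the second single point yields a barrier of 70.7 kcal/mol in electronic energy above the minimum at the reactant end of the path at M06-2X/def2-TZVP//B3LYP-D3(BJ)/def2-SVP in the gas phase. For the step as a whole the figure is a reaction energy of 11.8 kcal/mol in electronic energy between the minima at the two ends of the path at M06-2X/def2-TZVP//B3LYP-D3(BJ)/def2-SVP in the gas phase. And the shift against the geometry's own level? Set against B3LYP-D3(BJ)/def2-SVP, M06-2X/def2-TZVP//B3LYP-D3(BJ)/def2-SVP raises the barrier, counted from the minimum at the reactant end of the path, by 2.6 kcal/mol, both in electronic energy in the gas phase.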